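A forecaster working blind had the structures of the reaction and the list of changing bonds to look at, and no number from the calculation. The reaction as drawn is `O=[C:8]1[CH:2]=[C:1](c2ccoc2)[C@@H:3]1Cl>>O=[C:8]=[CH:2]/[C:1](c1ccoc1)=[CH:3]\Cl`. The reactant holds a ring of four carbon atoms: C8 carries the carbonyl oxygen, C2 is joined to C8 and to C1, C1 bears a furyl group, and C3 closes the ring back to C8 and bears the chlorine. C2-C1 is the double bond of that ring. Across the arrow the ring is gone. C8-C3 breaks, C8-C2 rises to a double bond, C1-C3 rises to a double bond at the carbon that keeps the chlorine, and C2-C1 drops to a single bond. The step drawn here, read from left to right, is an electrocyclic ring opening of a cyclobutenone to a vinylketene.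

The forecaster reasoned from the substituents. It reasoned that the chlorine on C3 would act as a lone-pair donor and would feed electron density into the breaking sigma orbital as it rotated outward, but it mistook the direction: the drawn product has the chlorine cis to C2, so the rotation is inward. It argued that the furyl group on C1 would extend conjugation across the developing diene and ketene array, and that this would stabilise the product. The carbonyl at C8 was thought to weaken the ring bond compared with a plain cyclobutene. The forecaster concluded that these effects should bring the barrier below that of a bare cyclobutene and also below that of a plain cyclobutenone. The breaking bond was expected to be stretched well beyond a single bond at the saddle point, yet to stay short of the open product. The forecaster judged that bond stretching and the reorganisation of the pi system would stand roughly midway there, and that the transition state would therefore be central.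

The calculation follows the breaking bond: it starts with C8-C3 measuring 1.57 Å at the reactant end of the path and comes to C8-C3 measuring 2.16 Å at the transition state. The forecast of 2.10 Å for C8-C3 was 0.06 Å too short, which counts as a hit. The saddle point has a single imaginary frequency of 571i cm-1, and the path has a single stage.

The electronic picture comes next. Charges are IAO charges and bond orders are Wiberg bond orders in the IAO basis, at B3LYP-D3(BJ)/def2-SVP. The ketene carbon carries a charge of 0.37 e on C8 at the reactant end of the path and then a charge of 0.42 e on C8 at the transition state. The other end of the breaking bond carries a charge of -0.15 e on C3 at the reactant end of the path and then a charge of -0.26 e on C3 at the transition state. The optimised saddle point has C8-C3 with a bond order of 0.39. Around the remainder of the ring stand C8-C2 with a bond order of 1.35, C1-C3 with a bond order of 1.28 and C2-C1 with a bond order of 1.33. C8-C3 has made 61% of its change in bond order. On the position of the saddle point along the path, the blind forecast that the transition state would be central does not hold: this is a late transition state.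

The energies remain. Barriers are counted from the reactant at its lowest located minimum; unless something else is named they are given in electronic energy, in the gas phase, at ωB97M-V/def2-TZVP//B3LYP-D3(BJ)/def2-SVP. The opening carries a reaction energy of 1.1 kcal/mol in electronic energy between the separate, relaxed molecules of the two sides at ωB97M-V/def2-TZVP//B3LYP-D3(BJ)/def2-SVP in the gas phase. The surroundings enter through continuum treatments. Going from the gas phase to the SMD (solvation model based on density) continuum model of acetonitrile at B3LYP-D3(BJ)/def2-SVP, in electronic energy, raises the barrier, counted from the reactant at its lowest located minimum, by 2.0 kcal/mol. Going from the gas phase to the SMD (solvation model based on density) continuum model of toluene at B3LYP-D3(BJ)/def2-SVP, in electronic energy, raises the barrier, counted from the reactant at its lowest located minimum, by 1.4 kcal/mol. Now the height of the climb itself. On the geometries optimised at B3LYP-D3(BJ)/def2-SVP, the saddle point's and those of the minima on both sides, the barrier in electronic energy above the reactant at its lowest located minimum in the gas phase comes to 33.4 kcal/mol at B3LYP-D3(BJ)/def2-SVP, 33.6 kcal/mol at B3LYP-D3(BJ)/6-31G(d), 35.6 kcal/mol at M06-2X/6-311+G(d,p), 36.7 kcal/mol at M06-2X/6-31G(d) and 35.6 kcal/mol at ωB97M-V/def2-TZVP. The blind forecast of 24.0 kcal/mol for the barrier in electronic energy above the reactant at its lowest located minimum at ωB97M-V/def2-TZVP//B3LYP-D3(BJ)/def2-SVP in the gas phase was 11.6 kcal/mol too low.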